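Read the groups off the drawing: `CC(C)[S@@:9]([CH2:5][CH:4]=[CH2:6])=[O:3]>>CC(C)[S:9][O:3][CH2:6][CH:4]=[CH2:5]`. On the left, S9 carries three things: the oxygen O3, an isopropyl group through its branching carbon, and an allyl chain through C5. The sulfur is drawn with a stereo mark, and the structure shows no formal charges. Along the chain, C5 is a methylene carbon with two hydrogens, C4 is a carbon with one hydrogen, and C6 is a terminal methylene with two hydrogens. No substituent other than hydrogen sits on any of these three chain carbons. O3 has nothing on it but the sulfur. The isopropyl group stands next to the reacting atoms, on S9, and its own carbons take no part in any change of bonds. On the right, in `[CH2:5]=[CH:4][CH2:6][O:3][S:9]C(C)C`, S9 holds the same isopropyl group and O3, and O3 holds the chain through C6: a sulfenate ester with an allyl group on oxygen.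

As drawn, from left to right, this step is a [2,3]-sigmatropic rearrangement of an allylic sulfoxide or selenoxide (the Mislow-Evans type).

Follow the atoms through the drawing. One bond forms: C6-O3, between the oxygen and the terminal methylene of the chain. One bond breaks: C5-S9, the bond that held the chain on sulfur. C4-C5 rises to a double bond. C6-C4 drops to a single bond. S9-O3 drops to a single bond, and sulfur and oxygen stay joined from one side of the drawing to the other. The chain changes the end by which it is attached: the carbon that held sulfur ends up as the terminal methylene of the new double bond, and the carbon that was terminal ends up carrying oxygen. The sulfur on the right carries two groups and no stereo mark. At the saddle point the reacting atoms form a ring of five atoms: S9, O3, C6, C4 and C5.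

How far a bond has come means the share that it has made of its change in Wiberg bond order between the path's two ends; energies are electronic, at B3LYP-D3(BJ)/def2-SVP, in the gas phase, counted from the minimum at the reactant end of the path. 13.0 kcal/mol up to the saddle point, -9.6 kcal/mol from end to end of the path. The saddle point in numbers: C6-O3 2.09 Å (bond order 0.35) and C5-S9 2.48 Å (bond order 0.36). On the mean the two forming and breaking bonds have come 46% of their way at the saddle point; the 43 steps of its class computed alike show a median of 45%, eight of ten between 39% and 48%: this step lies inside that span. Of these steps the half with a reaction energy of -10.6 kcal/mol or under has its saddle points at a median of 42%, the other half at 47%: in this class the bonds have come less far at the saddle points of the more downhill steps; this step is of the less downhill half. From class to class: of the 116 classes computed alike, the third whose median reaction energies are the most downhill (-107.7 kcal/mol to -31.9 kcal/mol) has its classes' saddle points at a median of 27%, the middle third 40%, the third at the uphill end (-6.0 kcal/mol to +37.8 kcal/mol) 51%; this step's class, at -10.6 kcal/mol, is of the middle third; for related steps textbooks know this direction, the more downhill the earlier the saddle point, as the Hammond postulate. On a next step of this step's class allow for 6 points to either side of the class's median: eight of ten or more of its steps lie within that; less far the more downhill that next step is. A basis as small as def2-SVP describes oxidised sulfur poorly. B3LYP-D3(BJ)/def2-SVP puts this step's barrier too low: on the same geometries ωB97M-V/def2-TZVP gives 25.7 kcal/mol. For steps of this kind ωB97M-V/def2-TZVP puts the reaction energy about 10 kcal/mol higher than B3LYP-D3(BJ)/def2-SVP does, which would make it about 0 kcal/mol for this step. At ωB97M-V/def2-TZVP the median reaction energy for this step's class would be about -2 kcal/mol in place of -10.6 kcal/mol. In solution an allylic sulfoxide is as a rule more stable than its sulfenate, so that rearrangement usually runs slightly uphill.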